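Bonds to make and break: `C[OH:4].[H]/N=[C:7](/C)[C:5](=C)N=C>>C=N[CH:5]=C.[H]/N=[C:7](/C)[O:4]C` calls for C5-H4 and C7-O4 to form and for O4-H4 and C7-C5 to break. The class of this step gathers steps that start from two molecules, drawn from a public data set and recomputed at one level, in each of which, as here, a carbon-hydrogen bond forms, a carbon-oxygen bond forms, a carbon-carbon bond breaks and a hydrogen-oxygen bond breaks. Of a structure only the changing bonds, and which of them have an atom in common, decide on membership; 10 non-hydrogen atoms is the largest member's size. Methanol, `C[OH:4]`, brings O4, which carries a methyl group and H4. Its partner `[H]/N=[C:7](/C)[C:5](=C)N=C` is open-chain, with C5 and C7 directly bonded and no formal charge anywhere. Note to self, substituents: C7 carries a methyl group and a double bond to a nitrogen that bears one hydrogen. C5 carries a double bond to a methylene end and a single bond to a nitrogen, and that nitrogen is double-bonded to a second methylene end. O4 pairs with C7, the carbon bearing the hydrogen-capped imine nitrogen, and H4 pairs with C5, the carbon bearing the methylene end. At the saddle point the reacting atoms O4, H4, C5 and C7 form a ring of four atoms. Two molecules go in and two come out. In `C=[CH:5]N=C` C5 now bears the former H4 where C7 used to stand, and in `[H]/N=[C:7](/C)[O:4]C` C7 now bears a methoxy group through O4 where C5 used to stand. The two barriers told here count from the separated molecules; in this class two molecules meet at the saddle point; all at B3LYP-D3(BJ)/def2-SVP in the gas phase, the geometries and harmonic frequencies too. Zero-point energy is what a molecule's vibrations keep at absolute zero; a barrier takes in its change from starting point to saddle point. A correction of -3.9 kcal/mol leads from this step's barrier of 67.0 kcal/mol in electronic energy to 63.1 kcal/mol with zero-point energy. Among 66 steps of this class the correction runs from -4.1 kcal/mol to -1.3 kcal/mol in four cases of five, with -3.2 kcal/mol as its median; the step told here lies inside that range. The rule to carry over: electronic barrier less 3.2 kcal/mol gives the barrier with zero-point energy, within 1.9 kcal/mol for at least four in five counted steps. The rule's answer for this step is 63.8 kcal/mol, the calculated barrier 63.1 kcal/mol; they part by 0.7 kcal/mol: inside the margin. B3LYP-D3(BJ)/def2-SVP puts this step's electronic barrier too low: on the same geometries ωB97M-V/def2-TZVP gives 76.5 kcal/mol.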